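`C[S@@:8](=[O:7])[C:5](C)(C)[CH2:4]CC1CC1`

Bonds to make and break, read off the drawing: H4-O7 is new, while H4-C4 and C5-S8 are gone, in `C[S@@:8](=[O:7])[C:5](C)(C)[CH2:4]CC1CC1>>C[S:8][OH:7].C[C:5](C)=[CH:4]CC1CC1`. As drawn, from left to right, this step is a sulfoxide syn elimination. Left side: one molecule, a sulfoxide. S8 carries O7, a methyl group and C5, and it is drawn with a defined configuration. C5 carries two methyl groups besides S8 and C4. C4 carries H4, another hydrogen and a methylene group, and that methylene group ends in a cyclopropyl ring. Right side: two molecules. One is methanesulfenic acid, with a methyl group on S8, S8 bonded to O7, and the former H4 on O7. H4 passes from C4 to O7. The sulfur-oxygen bond is drawn double on the left and single on the right, and S8 has no drawn configuration there. The other molecule is a trisubstituted alkene. C4-C5 rises to a double bond. In this alkene, C5 is the carbon with two methyl groups, and C4 is the carbon with one hydrogen and the methylene group that leads to the cyclopropyl ring. The comparison is of electronic energies in the gas phase; a reaction energy is the difference between the separate, relaxed molecules of the two sides; one set of geometries, optimised at B3LYP-D3(BJ)/def2-SVP, serves both levels. From B3LYP/def2-SVP to B3LYP-D3(BJ)/def2-SVP this step's reaction energy goes from 1.7 kcal/mol to 10.9 kcal/mol, a shift of +9.2 kcal/mol. Over 121 counted steps of this class, shifts run from +6.2 kcal/mol to +11.4 kcal/mol in eight cases of ten, with a median of +8.4 kcal/mol; this step is not among those counted; it lies inside that span. With a further step of this class in hand, add 8.4 kcal/mol to the value at B3LYP/def2-SVP, and the result estimates that step's reaction energy at B3LYP-D3(BJ)/def2-SVP, allowing 3.0 kcal/mol (how far that span reaches from its median); the margin is on the shift between the two levels alone, not on how accurate either level is. On this step: 1.7 kcal/mol plus 8.4 kcal/mol gives 10.1 kcal/mol; the calculation at B3LYP-D3(BJ)/def2-SVP has 10.9 kcal/mol, 0.8 kcal/mol away, inside the margin; without the median shift the two values lie 9.2 kcal/mol apart.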